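Let us put on the board what the forecaster could see, and what not. It had the drawn structures, the list of bonds that change, the method and the medium. It had no energy, no length and no bond order. The reactant is `C[C:5]1(C)O[CH:3]1[CH:9]1[O:2][CH2:7]1`: two three-membered rings, each with one oxygen, joined through C3-C9. C5 carries the two methyl groups. The products are `C[C:5]1(C)O[CH:3]=[CH:9]1`, a four-membered ring with one oxygen, and `[O:2]=[CH2:7]`. Reading one side against the other, C5-C3 breaks, C5-C9 forms, and both C9-C7 and C9-O2 break, so that C7 and O2 leave as a molecule of their own.

Now the reasoning. The forecaster saw no smooth cyclic flow of electrons for these changes and expected a forced rearrangement. It reasoned that the two methyl groups and the oxygen on C5 would help a little once C5 lets go of C3. It also reasoned that C9 would have to give up two bonds while a small ring closes again, so the barrier should be very high. On the position of the saddle point, the forecaster argued that many bonds would have to be mostly broken before the new ring could close. It thought as well that the product side would not lie much below the reactant, so the transition state should be late, with the departing fragment only weakly attached. For the lengths, the forecaster pictured C9-C7 as strongly stretched. It expected C9-O2 to be somewhat shorter than that, since carbon-oxygen bonds would start out shorter.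

We turn to the optimised structures, and we take the departing fragment bond by bond. In the reactant we find C9-C7 measuring 1.47 Å at the reactant end of the path, and the saddle point has C9-C7 measuring 1.57 Å at the transition state. On that carbon-carbon distance, the forecast of 2.15 Å for C9-C7 was 0.58 Å too long. The other bond that ties the fragment to C9 is the one to oxygen. The calculation starts from C9-O2 measuring 1.42 Å at the reactant end of the path and arrives at C9-O2 measuring 2.08 Å at the transition state. The forecast of 2.00 Å for C9-O2 was 0.08 Å too short, which counts as a hit.

The migrating carbon comes next on the board. For C5, caught between its old partner and its new one, C5-C3 at the transition state, 1.81 Å, is shorter than C5-C9, 1.98 Å. The saddle point is a proper one, with a single imaginary frequency of 688i cm-1, and in that motion C5-C9 makes up 41% of the stretching of the four forming and breaking bonds in the imaginary mode, while C9-O2 makes up 36% of the stretching of the four forming and breaking bonds in the imaginary mode.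

How far has each bond come? A word on definitions: the charges are IAO charges and the bond orders are of Wiberg's kind, in the IAO basis, at B3LYP-D3(BJ)/def2-SVP. Within the departing fragment, C9-O2 has made 66% of its change in bond order at the transition state, whereas C9-C7 has made 15% of its change in bond order. Around C5, C5-C3 has made 58% of its change in bond order and C5-C9 has made 42% of its change in bond order. For the sequence on the way through, along the path C9-C7 lags behind C9-O2, and along the path the bonds change in one stage. Over the whole set, the four forming and breaking bonds have made 45% of their change in bond order on average at the transition state. As to where the saddle point sits, the blind forecast that the transition state would be late does not hold: the saddle point is central.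

That leaves the energies, and we fix the convention once: unless something else is named, an energy here is an electronic energy at ωB97M-V/def2-TZVP on geometries from B3LYP-D3(BJ)/def2-SVP in the gas phase, and a barrier is counted from the minimum at the reactant end of the path. For the two ends, the computed structures give a reaction energy in electronic energy between the minima at the two ends of the path at ωB97M-V/def2-TZVP//B3LYP-D3(BJ)/def2-SVP in the gas phase that comes to 10.7 kcal/mol. For the height of the climb we have three methods to write down. One of them yields a barrier in electronic energy above the minimum at the reactant end of the path at B3LYP-D3(BJ)/def2-SVP in the gas phase that comes to 73.8 kcal/mol. A second yields a barrier in electronic energy above the minimum at the reactant end of the path at M06-2X/def2-TZVP//B3LYP-D3(BJ)/def2-SVP in the gas phase that comes to 80.2 kcal/mol. The third, the one we write at the bottom of the board, yields a barrier in electronic energy above the minimum at the reactant end of the path at ωB97M-V/def2-TZVP//B3LYP-D3(BJ)/def2-SVP in the gas phase that comes to 77.5 kcal/mol. Against this number, the blind forecast of 72.0 kcal/mol for the barrier in electronic energy above the minimum at the reactant end of the path at ωB97M-V/def2-TZVP//B3LYP-D3(BJ)/def2-SVP in the gas phase was 5.5 kcal/mol too low.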